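Two bonds have to be made in `N#CC[C:2]#[N+:1][S-:8].C/[CH:5]=[N:7]/c1ccccc1>>C[C@@H:5]1[C:2](CC#N)=[N:1][S:8][N:7]1c1ccccc1`: C2-C5 forms, and S8-N7 forms. No drawn bond breaks. C5-N7 drops to a single bond, and C2-N1, drawn triple on the left, stands double on the right. On the left, N1 bears a formal positive charge and S8 a formal negative one. C2 carries a methylene group that ends in a cyano group, C5 a methyl group and N7 a phenyl group. The product holds a five-membered ring with one sulfur and two nitrogen atoms. The step drawn here, read from left to right, is a 1,3-dipolar cycloaddition of a nitrile sulfide to an imine. This way round is computed here as a rival to the other one; whether partners of these two kinds take it in an experiment is not said here.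

How high is the barrier of this step, and of what kind of energy is that height a measure? How far does the height move with the kind of energy, with the level of theory and with the medium? To give the saddle point a height at all, a convention is needed: energies are given in electronic energy at ωB97M-V/def2-TZVP//B3LYP-D3(BJ)/def2-SVP in the gas phase, unless something else is named, and a barrier is counted from the separated molecules. On that footing the calculation arrives at a 13.3 kcal/mol barrier in electronic energy above the separated molecules at ωB97M-V/def2-TZVP//B3LYP-D3(BJ)/def2-SVP in the gas phase.

Zero-point energy comes in next, with a 14.2 kcal/mol barrier in electronic energy with zero-point energy above the separated molecules at ωB97M-V/def2-TZVP//B3LYP-D3(BJ)/def2-SVP in the gas phase. Enthalpy then gives a 13.8 kcal/mol barrier in enthalpy above the separated molecules at ωB97M-V/def2-TZVP//B3LYP-D3(BJ)/def2-SVP in the gas phase. Free energy enters with a 27.3 kcal/mol barrier in free energy (harmonic, 1 atm) above the separated molecules at ωB97M-V/def2-TZVP//B3LYP-D3(BJ)/def2-SVP in the gas phase. A different treatment of the low modes leads to a 28.4 kcal/mol barrier in free energy (low modes after Grimme, 1 atm) above the separated molecules at ωB97M-V/def2-TZVP//B3LYP-D3(BJ)/def2-SVP in the gas phase. The standard state of a dissolved species is the fixed reference concentration to which its free energy is referred. Held to that standard state, the harmonic treatment gives a 25.4 kcal/mol barrier in free energy (harmonic, 1 M) above the separated molecules at ωB97M-V/def2-TZVP//B3LYP-D3(BJ)/def2-SVP in the gas phase. The low-mode treatment on the same footing gives a 26.5 kcal/mol barrier in free energy (low modes after Grimme, 1 M) above the separated molecules at ωB97M-V/def2-TZVP//B3LYP-D3(BJ)/def2-SVP in the gas phase.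

What do other levels make of the same structures? On the geometries optimised at B3LYP-D3(BJ)/def2-SVP, the saddle point's and those of the minima on both sides, the barrier in electronic energy above the separated molecules in the gas phase comes to 6.2 kcal/mol at B3LYP-D3(BJ)/def2-SVP, 17.5 kcal/mol at B3LYP/6-31G(d), 6.1 kcal/mol at PBE0-D3(BJ)/def2-SVP, 13.2 kcal/mol at ωB97X-D/6-311+G(d,p) and 13.3 kcal/mol at ωB97M-V/def2-TZVP. Each of these can be held beside the level that supplied the geometries. Set against B3LYP-D3(BJ)/def2-SVP, B3LYP/6-31G(d)//B3LYP-D3(BJ)/def2-SVP raises the barrier, counted from the separated molecules, by 11.3 kcal/mol, both in electronic energy in the gas phase. In the next comparison, set against B3LYP-D3(BJ)/def2-SVP, PBE0-D3(BJ)/def2-SVP//B3LYP-D3(BJ)/def2-SVP moves the barrier, counted from the separated molecules, by 0.1 kcal/mol, which counts as about the same, both in electronic energy in the gas phase. And in the third, set against B3LYP-D3(BJ)/def2-SVP, ωB97X-D/6-311+G(d,p)//B3LYP-D3(BJ)/def2-SVP raises the barrier, counted from the separated molecules, by 7.0 kcal/mol, both in electronic energy in the gas phase.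

Last come the continuum models, two for each of two solvents. For the polar-named pair of runs, the calculation starts from one solvent: going from the gas phase to a conductor-like polarizable continuum model of acetonitrile at B3LYP-D3(BJ)/def2-SVP, in electronic energy, raises the barrier, counted from the separated molecules, by 3.5 kcal/mol. With the second model of that solvent, going from the gas phase to the SMD (solvation model based on density) continuum model of acetonitrile at B3LYP-D3(BJ)/def2-SVP, in electronic energy, raises the barrier, counted from the separated molecules, by 4.2 kcal/mol. The other solvent enters in the same two ways: going from the gas phase to a conductor-like polarizable continuum model of toluene at B3LYP-D3(BJ)/def2-SVP, in electronic energy, raises the barrier, counted from the separated molecules, by 1.8 kcal/mol, and going from the gas phase to the SMD (solvation model based on density) continuum model of toluene at B3LYP-D3(BJ)/def2-SVP, in electronic energy, raises the barrier, counted from the separated molecules, by 3.4 kcal/mol.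

Where does the step lead? The step has a reaction energy of -30.9 kcal/mol in electronic energy between the minima at the two ends of the path at ωB97M-V/def2-TZVP//B3LYP-D3(BJ)/def2-SVP in the gas phase. It also shows a reaction energy of -19.5 kcal/mol in electronic energy between the minima at the two ends of the path at B3LYP-D3(BJ)/def2-SVP in the gas phase.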